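Phenyl member: `CO[C:3]([O:4][CH2:8][C:6](c1ccccc1)=[CH2:9])=[S:2]>>CO[C:3](=[O:4])[S:2][CH2:9][C:6](c1ccccc1)=[CH2:8]`

Isopropoxy member: `CO[C:3]([O:4][CH2:8][C:6](OC(C)C)=[CH2:9])=[S:2]>>CO[C:3](=[O:4])[S:2][CH2:9][C:6](OC(C)C)=[CH2:8]`

The two reactions drawn here belong to one class: read from left to right, each is a [3,3] rearrangement of an O-allylic thiono compound to the S-allylic thiolo compound, drawn as one step.

One group separates the two structures: C6 carries a phenyl ring in the phenyl member and an isopropoxy group, joined through its oxygen, in the isopropoxy member. In each reactant, the carbon C3 bears a methoxy group, a double bond to the sulfur S2 and a single bond to the oxygen O4. O4 is joined to the methylene carbon C8, C8 to C6, and C6 by a double bond to the terminal methylene carbon C9. In both members, the new bond S2-C9 forms and O4-C8 breaks in the same step. C3-O4 rises to a double bond, S2-C3 drops to a single bond, C8-C6 rises to a double bond and C6-C9 drops to a single bond. S2, C3, O4, C8, C6 and C9 make up the six-membered ring of the reacting atoms. The changed group sits on C6, directly next to C8 and C9, the two carbons where a bond is lost or made. Each product has S2 attached to C9, a carbonyl at C3 that keeps its methoxy group, and a double bond between C6 and C8, with the phenyl or isopropoxy group on C6.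

The geometries come from B3LYP-D3(BJ)/def2-SVP for both levels; either member's barrier starts from the reactant at its lowest located minimum; a gap is called only where it is larger than 1.0 kcal/mol; the kind of energy and the medium stay the same throughout: electronic energy, in the gas phase.

For the phenyl member the barrier at B3LYP/def2-SVP is 26.3 kcal/mol, for the isopropoxy member it is 33.1 kcal/mol; the gap is 6.8 kcal/mol, and the lower barrier is the phenyl member's.

At B3LYP-D3(BJ)/def2-SVP the barrier is 23.7 kcal/mol for the phenyl member and 28.1 kcal/mol for the isopropoxy member; the phenyl member's is the lower by 4.4 kcal/mol.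

The barriers move by -2.6 kcal/mol for the phenyl member and by -5.0 kcal/mol for the isopropoxy member between B3LYP/def2-SVP and B3LYP-D3(BJ)/def2-SVP; taken as the isopropoxy member's barrier less the phenyl member's, the gap is +6.8 kcal/mol at B3LYP/def2-SVP and +4.4 kcal/mol at B3LYP-D3(BJ)/def2-SVP, a move of 2.4 kcal/mol.

Over 143 counted pairs, made of 121 reactions of this class, 2.5 kcal/mol is the median size of a barrier's move and 0.8 kcal/mol that of a gap's; eight of ten gaps move by 1.6 kcal/mol or less; where the gap is called at B3LYP/def2-SVP, in 77 pairs, the order holds at B3LYP-D3(BJ)/def2-SVP in 55, turns in 3 and is too close to call in 19; this pair is one of those counted.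

For a further pair of this class, the estimate of the gap at B3LYP-D3(BJ)/def2-SVP is the gap at B3LYP/def2-SVP, to within 1.6 kcal/mol in eight cases of ten; a barrier by itself moves by 2.5 kcal/mol in the median, at least twice as far as a gap (0.8 kcal/mol); the 1.6 kcal/mol comes from the spread of the gaps' moves and holds nothing of the error of either level.

For this pair the gap's move is 2.4 kcal/mol: beyond the 1.6 kcal/mol of eight in ten; the order of the two holds, with the phenyl member the lower at B3LYP/def2-SVP as at B3LYP-D3(BJ)/def2-SVP.

How often such an estimate holds was counted on some computed cases of the class; for further cases it may hold less often.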